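The groups at the reacting atoms can be read straight off the drawing: `O[C:6](CC=[CH2:4])=[O:1]>>O[C:6]1([OH:1])CC=[CH:4]1`. Its class: steps of two public data sets, computed anew, in which bonds between the same elements form, break and change their order in the same pattern.

On the left stands a small unsaturated carboxylic acid, four carbons long, `[CH2:4]=CC[C:6](=[O:1])O`. C6 is the acid carbon: it carries the carbonyl oxygen O1 and a hydroxyl group, and its remaining bond goes to a methylene group. That methylene links C6 to the alkene. C4 is the terminal carbon of the alkene, with two hydrogens on it, and H4 is one of those two. Apart from these hydrogens, C4 carries just its alkene neighbour. The chain has no substituent beyond the acid group, and the molecule has no formal charge.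

The acid group and the alkene end belong to one molecule, and the drawing shows one reactant and one product. Four atoms take part directly: C6, O1, C4 and H4. Two bonds form and one breaks. C6-C4 forms, joining the acid carbon to the terminal alkene carbon. O1-H4 forms, with H4 moving from carbon to the carbonyl oxygen. C4-H4 breaks. C6-O1 drops to a single bond. At the saddle point, the reacting atoms form a ring of four atoms.

The product, `O[C:6]1([OH:1])[CH:4]=CC1`, is a cyclobutene with a ring of four carbons, closed by the new C6-C4 bond, and the alkene lies in that ring. C6 now bears two hydroxyl groups, and C4 bears one hydrogen.

Counted from the minimum at the reactant end of the path: electronic energies, gas phase, geometries from B3LYP-D3(BJ)/def2-SVP throughout. From B3LYP/def2-SVP to B3LYP-D3(BJ)/def2-SVP this step's barrier goes from 87.6 kcal/mol to 87.1 kcal/mol: by -0.5 kcal/mol. Its class, 95 steps computed alike, has a median of -0.5 kcal/mol for that change, with eight of ten from -1.4 kcal/mol to 0.0 kcal/mol: this step lies inside that span. Between B3LYP/def2-SVP and B3LYP-D3(BJ)/def2-SVP the class's median move is small, -0.5 kcal/mol: on a next step of this class computed alike it is the allowance that counts: 0.9 kcal/mol around the barrier at B3LYP/def2-SVP with the median added, as in eight of ten or more of these steps. For this step the sum is 87.1 kcal/mol and the barrier at B3LYP-D3(BJ)/def2-SVP 87.1 kcal/mol: 0.0 kcal/mol apart, within the allowance; with nothing added the two barriers lie 0.5 kcal/mol apart; this step is itself among the 95 steps counted.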